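`CO[C@H:2]1[CH:7]=[C:4](C(=O)N(C)C)[C:6]1=O>>CO/[CH:2]=[CH:7]/[C:4](C(=O)N(C)C)=[C:6]=O`

`CO[C@H:2]1[CH:7]=[C:4](Cl)[C:6]1=O>>CO/[CH:2]=[CH:7]/[C:4](Cl)=[C:6]=O`

Read from left to right, both reactions drawn here are of one class: each is an electrocyclic ring opening of a cyclobutenone to a vinylketene.

The four-membered ring and its reacting atoms stay the same: the dimethylcarbamoyl member and the chloro member each start from a cyclobutenone, a carbon ring holding one ketone and one ring double bond. The ring runs C2, C7, C4, C6 and back to C2. C2 is the saturated ring carbon and carries a hydrogen and a methoxy group; C7 carries a hydrogen and is double-bonded to C4; C6 is the ketone carbon. In both members C6-C2 breaks, and no bond forms between atoms that were unbonded. C4-C7 drops to a single bond, C7-C2 rises to a double bond and C6-C4 rises to a double bond. The one group changed sits on C4: the dimethylcarbamoyl member has a carbonyl carbon there, bonded to a nitrogen with two methyl groups, and the chloro member has a chlorine atom. C4 is itself a reacting atom, and it stands next to C6, one end of the breaking bond. Each product is an open-chain vinylketene, with the ketene oxygen at one end of the chain and the methoxy group at the other.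

Gaps of 1.0 kcal/mol or less are left uncalled; the energies in both media rest on the geometries optimised in the gas phase; a barrier means, for both members, the height above the reactant at its lowest located minimum; all barriers here are electronic energies from one level, B3LYP-D3(BJ)/def2-SVP. The dimethylcarbamoyl member's barrier stands at 20.2 kcal/mol and the chloro member's at 22.2 kcal/mol in the gas phase; the gap is 2.0 kcal/mol, and the lower barrier is the dimethylcarbamoyl member's. The dimethylcarbamoyl member comes to a barrier of 19.3 kcal/mol in a conductor-like polarizable continuum model of acetonitrile, the chloro member to one of 22.4 kcal/mol: the dimethylcarbamoyl member has the lower barrier, by 3.1 kcal/mol. Set against the gas phase, the conductor-like model of acetonitrile moves the dimethylcarbamoyl member's barrier by -0.9 kcal/mol and the chloro member's by +0.2 kcal/mol; the chloro member's barrier less the dimethylcarbamoyl member's makes a gap of +2.0 kcal/mol before the change and of +3.1 kcal/mol after, a move of 1.1 kcal/mol. With 350 pairs of 307 reactions of this class counted, barriers move by 1.4 kcal/mol in the median, gaps by 0.4 kcal/mol, each taken without its sign; in eight of ten pairs the gap moves by 0.7 kcal/mol at most; where the gap is called in the gas phase, in 237 pairs, the order holds in the conductor-like model of acetonitrile in 213, turns in none and is too close to call in 24; the count takes in this pair too. Where a further pair of the class comes in, the gap in the gas phase carries over to the conductor-like model of acetonitrile as it is, within 0.7 kcal/mol in eight cases of ten; the barriers themselves move at least twice as far: 1.4 kcal/mol in the median against 0.4 kcal/mol; these numbers are on the change of medium alone, not on how true the continuum model is. With 1.1 kcal/mol, the move of this pair's gap lies beyond the allowance of 0.7 kcal/mol; the order of the two holds, with the dimethylcarbamoyl member the lower in the gas phase as in the conductor-like model of acetonitrile.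

How often such an estimate holds was counted on some computed cases of the class; for further cases it may hold less often.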